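Take nothing on trust here; start with what the drawing itself shows. The reactant `O[c:7]1n[nH:9][c:3]([CH3:6])[cH:5]1` is a five-membered ring with two adjacent nitrogens. C3 carries the methyl carbon C6 and is bonded to N9, the nitrogen that bears a hydrogen. C5 sits next to C3, carries one hydrogen, and is bonded on its other side to C7, the carbon with the hydroxyl group. In the product `O[C:7]1=N[NH+:9]=[C-:3][C@@H:5]1[CH3:6]` the methyl group stands on C5, C3 has no substituent and a formal negative charge, and N9 has a formal positive charge. So C6-C5 forms and C6-C3 breaks. C6, C3 and C5 are the three atoms that make up the ring of the transition state.

What has to be known? How the two bonds to C6 stand relative to each other as the methyl group crosses. Where on the path the transition state lies. Whether the crossing has any stop on the way. And how high the top is.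

Two conventions come ahead of any number. For the bonds, the bond orders are of Wiberg's kind, in the IAO basis. For the energies, barriers are counted from the minimum at the reactant end of the path; unless something else is named they are given in electronic energy, in the gas phase, at B3LYP-D3(BJ)/def2-SVP.

Now walk from the reactant end. The thing to watch is C6 and its two distances, one to the carbon it is leaving and one to the carbon it is going to. The calculation gives a point on the climb: at 26% of the stretch of the path in which the bonds change the electronic energy at B3LYP-D3(BJ)/def2-SVP in the gas phase is 76.9 kcal/mol above the minimum at the reactant end of the path, with C6-C5 at 2.09 Å (bond order 0.17), C6-C3 at 1.74 Å (0.82).

Where is the top from there? According to the calculation, the transition state comes at 49% of the stretch of the path in which the bonds change. How do the two bonds to C6 stand at that place? The calculation finds that C6-C3 and C6-C5 are about equally far along at the transition state. A sceptic asks for the separate marks of each bond as well. For the old bond, C6-C3 is half changed at 47% of the stretch of the path in which the bonds change, and for the new one, C6-C5 is half changed at 49% of that stretch. As for the character of the saddle point, judged by how far the bond changes have come, the transition state is central.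

Is there a resting place anywhere between the two ends? The calculation says that the path runs in one stage.

Past the top, look again at the same two distances from C6, and at the energy that goes with them. On the product side, at 76% of the stretch of the path in which the bonds change the electronic energy at B3LYP-D3(BJ)/def2-SVP in the gas phase is 74.9 kcal/mol above the minimum at the reactant end of the path, with C6-C5 at 1.70 Å (bond order 0.85), C6-C3 at 2.09 Å (0.15).

That leaves the height of the top itself, which is the number that says what this methyl shift costs. The path's own level gives an 88.8 kcal/mol barrier in electronic energy above the minimum at the reactant end of the path at B3LYP-D3(BJ)/def2-SVP in the gas phase. A second energy on the same geometries gives an 85.5 kcal/mol barrier in electronic energy above the minimum at the reactant end of the path at ωB97M-V/def2-TZVP//B3LYP-D3(BJ)/def2-SVP in the gas phase.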